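`O=C(C(F)(F)F)[C:3](C(=O)C(F)(F)F)=[S+:2][O-:9].CS[CH:7]=[CH2:4]`

To make: C3-C7 and O9-C4, in the step drawn as `O=C(C(F)(F)F)[C:3](C(=O)C(F)(F)F)=[S+:2][O-:9].CS[CH:7]=[CH2:4]>>CS[C@H:7]1[C:3](C(=O)C(F)(F)F)(C(=O)C(F)(F)F)[S:2][O:9][CH2:4]1`. Nothing has to break outright: C3-S2 and C7-C4 each drop to a single bond. The step drawn here, read from left to right, is a 1,3-dipolar cycloaddition of a sulfine (a thiocarbonyl oxide) to an alkene.

Reading the left side, the sulfine is `O=C(C(F)(F)F)[C:3](C(=O)C(F)(F)F)=[S+:2][O-:9]`. C3 carries two carbonyl groups, and each of those carbonyl carbons carries a trifluoromethyl group. C3 is double-bonded to S2, S2 has the formal plus charge, and O9 on S2 has the formal minus charge. So the chain C3, S2, O9 is the three-atom part of the drawing, with the charged sulfur in the middle. The alkene is `CS[CH:7]=[CH2:4]`: C7 bears the methylthio group through its sulfur, and C4 is the methylene end of the double bond. Pairing the ends as drawn, C3 goes to C7 and O9 goes to C4.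

On the right stands `CS[C@H:7]1[C:3](C(=O)C(F)(F)F)(C(=O)C(F)(F)F)[S:2][O:9][CH2:4]1`, a five-membered ring. Going round it: C3, S2, O9, C4, C7, and back to C3. Both carbonyl groups stay on C3, and C7 keeps the methylthio group and is a stereocentre as drawn. The path followed here is the exo one, with methylthio as the reference group.

Conventions, for later me: unless something else is named, an energy here is an electronic energy at B3LYP-D3(BJ)/def2-SVP in the gas phase and a barrier is counted from the complex of the two partners. Also, the bond orders are of Wiberg's kind, in the IAO basis.

Where does the transition state lie? The transition state lies at 30% of the stretch of the path in which the bonds change. The bonds to look at there are O9-C4 and C3-C7. 30% of the way along the stretch of the path in which the bonds change, the electronic energy at B3LYP-D3(BJ)/def2-SVP in the gas phase lies 7.6 kcal/mol above the complex of the two partners; C3-C7 measures 2.96 Å (bond order 0.11), O9-C4 measures 1.89 Å (0.47).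

How high is the barrier? The calculation finds a barrier that comes to 7.6 kcal/mol in electronic energy above the complex of the two partners at B3LYP-D3(BJ)/def2-SVP in the gas phase. Beside it stands a barrier that comes to 21.7 kcal/mol in electronic energy above the complex of the two partners at ωB97M-V/def2-TZVP//B3LYP-D3(BJ)/def2-SVP in the gas phase.

Which of the two new bonds has come further at the transition state? At the transition state, C3-C7 is less advanced than O9-C4. And how far have the two come on average? The two forming bonds have made 29% of their change in bond order at the transition state, on average: by that measure (under 40% early, over 60% late) it is early; where it lies on the way, in per cent of the stretch, is another measure.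

Do C3-C7 and O9-C4 change together or one after the other? Along the path C3-C7 lags behind O9-C4. Where does each of them reach its midpoint? O9-C4 is half changed at 31% of the stretch of the path in which the bonds change, and C3-C7 is half changed at 77% of that stretch. The path runs in two stages through a single transition state, with no minimum between them.

Back to the same pair of atoms on C3 and C7, with O9-C4 beside them. 74% of the way along the stretch of the path in which the bonds change, the electronic energy at B3LYP-D3(BJ)/def2-SVP in the gas phase lies 6.5 kcal/mol below the complex of the two partners; C3-C7 measures 2.24 Å (bond order 0.44), O9-C4 measures 1.43 Å (0.95). The point at 74% of that stretch is not the path's end: its energy stands 28.9 kcal/mol above the minimum at the product end of the path. The step comes out with a reaction energy of -35.4 kcal/mol in electronic energy between the minima at the two ends of the path at B3LYP-D3(BJ)/def2-SVP in the gas phase.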